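In `C[C:2]#[N+:7][CH2-:9].C[C:6]#[C:4]C1OCCO1>>C[C:2]1=[N:7][CH2:9][C:6](C)=[C:4]1C1OCCO1`, C2 carries a methyl group and is triply bonded to N7, which bears the formal positive charge; N7 is also joined to C9, a methylene end with the formal negative charge. In the other reactant, C6 carries a methyl group, and C4 carries a saturated five-membered ring with two oxygen atoms, attached through the carbon that stands between those oxygens. The step drawn here, read from left to right, is a 1,3-dipolar cycloaddition of a nitrile ylide to an alkyne. Two bonds form, C2-C4 and C9-C6, and each joins one end of the ylide to one alkyne carbon: C2 bonds to the ring-bearing C4, and the methylene carbon C9 bonds to the methyl-bearing C6. The product is a neutral five-membered ring made of C2, N7, C9, C6 and C4. Both triple bonds of the reactants appear as double bonds in this ring, one between C2 and N7, the other C4-C6, and C9 is now a ring methylene between N7 and C6. Both barriers are electronic energies in the gas phase, counted from the complex of the two partners, on geometries from B3LYP-D3(BJ)/def2-SVP. At M06-2X/def2-TZVP this step's barrier is 10.7 kcal/mol, at ωB97M-V/def2-TZVP 10.9 kcal/mol: a move by +0.2 kcal/mol. For that change the class's median is -0.2 kcal/mol over 42 steps computed alike; eight of ten lie between -0.5 kcal/mol and +0.3 kcal/mol; this step lies inside that span. In the median the class hardly moves, by -0.2 kcal/mol: what matters is the allowance; for a next step of this class computed alike, add the class's median to its barrier at M06-2X/def2-TZVP and allow 0.5 kcal/mol either way for the barrier at ωB97M-V/def2-TZVP: it held in eight of ten or more of these steps. This step's own barriers, 10.7 kcal/mol at M06-2X/def2-TZVP and 10.9 kcal/mol at ωB97M-V/def2-TZVP, differ by 0.2 kcal/mol; the class's median added gives a sum of 10.5 kcal/mol, 0.4 kcal/mol away: within the allowance; for this one step adding the median widens the miss. The 42 steps counted do not include this step.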